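Let us put the step on the board: `Clc1ccc(/[CH:7]=[S+:9]/[O-:1])cc1.C[C:8]#[C:4]C(F)F>>C[C:8]1=[C:4](C(F)F)[O:1][S:9][C@H:7]1c1ccc(Cl)cc1`. We start on the left. C7 carries one hydrogen and a para-chlorophenyl ring, and it is drawn double to S9. S9 carries O1, with a formal plus charge on S9 and a formal minus charge on O1. In the other partner, C8 and C4 are joined by a triple bond; C8 bears a methyl group and C4 bears a difluoromethyl group. The step drawn here, read from left to right, is a 1,3-dipolar cycloaddition of a sulfine (a thiocarbonyl oxide) to an alkyne. Two bonds form: C7-C8 is a new bond, and O1-C4 closes the ring. C7-S9 drops to a single bond. In the product, C8, C4, O1, S9 and C7 make up a five-membered ring, with a double bond drawn between C8 and C4.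

So what do we want to ask? How high is the saddle point between these two ends? How does that height move with the level of theory, and with a continuum around the molecules? And where does the step lead?

We agree on our terms here: what follows is electronic energy at ωB97M-V/def2-TZVP on geometries from B3LYP-D3(BJ)/def2-SVP in the gas phase wherever nothing else is named, with each barrier counted from the complex of the two partners. For this saddle point the calculation gives a 24.9 kcal/mol barrier in electronic energy above the complex of the two partners at ωB97M-V/def2-TZVP//B3LYP-D3(BJ)/def2-SVP in the gas phase.

Now we keep the structures and vary the level of theory. On the geometries optimised at B3LYP-D3(BJ)/def2-SVP, the saddle point's and those of the minima on both sides, the barrier in electronic energy above the complex of the two partners in the gas phase comes to 17.5 kcal/mol at B3LYP-D3(BJ)/def2-SVP, 19.7 kcal/mol at M06-2X/6-31G(d), 25.3 kcal/mol at M06-2X/def2-TZVP, 22.5 kcal/mol at ωB97X-D/6-311+G(d,p) and 24.9 kcal/mol at ωB97M-V/def2-TZVP. Next we write each shift beside its level. In electronic energy in the gas phase, the change from B3LYP-D3(BJ)/def2-SVP to M06-2X/6-31G(d)//B3LYP-D3(BJ)/def2-SVP raises the barrier, counted from the complex of the two partners, by 2.2 kcal/mol. Then, in electronic energy in the gas phase, the change from B3LYP-D3(BJ)/def2-SVP to M06-2X/def2-TZVP//B3LYP-D3(BJ)/def2-SVP raises the barrier, counted from the complex of the two partners, by 7.8 kcal/mol. Then, in electronic energy in the gas phase, the change from B3LYP-D3(BJ)/def2-SVP to ωB97X-D/6-311+G(d,p)//B3LYP-D3(BJ)/def2-SVP raises the barrier, counted from the complex of the two partners, by 5.0 kcal/mol.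

The four continuum models come at the end of the board, two for each solvent. Going from the gas phase to a conductor-like polarizable continuum model of acetonitrile at B3LYP-D3(BJ)/def2-SVP, in electronic energy, raises the barrier, counted from the complex of the two partners, by 1.4 kcal/mol. Alongside that, going from the gas phase to the SMD (solvation model based on density) continuum model of acetonitrile at B3LYP-D3(BJ)/def2-SVP, in electronic energy, moves the barrier, counted from the complex of the two partners, by 0.9 kcal/mol, which counts as about the same. Turning to the other solvent, going from the gas phase to a conductor-like polarizable continuum model of toluene at B3LYP-D3(BJ)/def2-SVP, in electronic energy, moves the barrier, counted from the complex of the two partners, by 0.7 kcal/mol, which counts as about the same. Finally, going from the gas phase to the SMD (solvation model based on density) continuum model of toluene at B3LYP-D3(BJ)/def2-SVP, in electronic energy, moves the barrier, counted from the complex of the two partners, by 0.4 kcal/mol, which counts as about the same.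

Where does the step lead? The path ends with a -52.3 kcal/mol reaction energy in electronic energy between the minima at the two ends of the path at B3LYP-D3(BJ)/def2-SVP in the gas phase. The step shows a -45.0 kcal/mol reaction energy in electronic energy between the minima at the two ends of the path at ωB97M-V/def2-TZVP//B3LYP-D3(BJ)/def2-SVP in the gas phase.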